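`[CH:3]#[N+:5][O-:6].CC[C:7](C(C)(C)C)=[O:2]`

Take one atom, C3, and change what it carries: the hydrogen member has a hydrogen there, the chloro member a chlorine, and nothing else in the two reactions differs. Here is the hydrogen member, `[CH:3]#[N+:5][O-:6].CC[C:7](C(C)(C)C)=[O:2]>>CC[C@@:7]1(C(C)(C)C)[O:6][N:5]=[CH:3][O:2]1`, and here is the chloro member, `Cl[C:3]#[N+:5][O-:6].CC[C:7](C(C)(C)C)=[O:2]>>CC[C@:7]1(C(C)(C)C)[O:6][N:5]=[C:3](Cl)[O:2]1`. Both use the same ketone, `CC[C:7](=[O:2])C(C)(C)C`, with C7 carrying an ethyl group and a tert-butyl group and doubly bonded to O2. Now read the drawings with me. In the small partner, C3 is triply bonded to N5, and N5 holds O6, with a positive formal charge on N5 and a negative one on O6. What has to happen? Two bonds form, C3-O2 and O6-C7, and a ring of five atoms closes: C3, O2, C7, O6, N5. O2-C7 drops to a single bond, and C3-N5 ends up drawn as a double bond. So where does the change sit? Directly on C3, an atom that gains a bond.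

That leaves you with three questions. What does the group do to the barrier? What does it do at the transition state, bond by bond? And where does the step end? One convention for the energies: what follows is electronic energy at ωB97M-V/def2-TZVP on geometries from B3LYP-D3(BJ)/def2-SVP in the gas phase, with each barrier counted from the separated molecules, wherever nothing else is named. Now the barrier. Going from the hydrogen member to the chloro member lowers the barrier in electronic energy above the separated molecules at ωB97M-V/def2-TZVP//B3LYP-D3(BJ)/def2-SVP in the gas phase by 6.2 kcal/mol, from 14.3 kcal/mol to 8.1 kcal/mol.

Turn to the transition state of each member, and for that you need two terms: bond orders are Wiberg bond orders in the IAO basis and charges are IAO charges, at B3LYP-D3(BJ)/def2-SVP. Where on the path do these structures stand? The transition state is early in both members. Your eye goes to C3-O2 now, the bond at the carbon that carries the group, and then to O6-C7 on the ketone side. How far has each come in the two members, and how do the charges on O6, O2 and C7 compare? The two members are about the same in the share of its change in bond order that C3-O2 has made, the share of its change in bond order that O6-C7 has made, the charge on O6, the charge on O2 and the charge on C7, all at the transition state. What about the two bonds within the chloro member? At the transition state of the chloro member, C3-O2 and O6-C7 are about equally far along. Then go back to the atom you changed. What charge does C3 carry? The charge on C3 at the transition state of the chloro member, 0.07 e, is more positive than that at the transition state of the hydrogen member, 0.00 e.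

Now walk on to the end of the step, the closed ring. How do the two products compare with their starting molecules? The reaction energy in electronic energy between the separate, relaxed molecules of the two sides at ωB97M-V/def2-TZVP//B3LYP-D3(BJ)/def2-SVP in the gas phase for the hydrogen member, -39.5 kcal/mol, is higher than that for the chloro member, -49.4 kcal/mol. Back to the barriers for a closing look. The barrier in electronic energy above the separated molecules at B3LYP-D3(BJ)/def2-SVP in the gas phase for the chloro member, 5.7 kcal/mol, is lower than that for the hydrogen member, 12.0 kcal/mol.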